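`c1ccc(CC[C:3]#[CH:4])cc1.Cl[B:1](Cl)[Cl:7]`

C3-B1, C4-Cl7 and B1-Cl7: those are the three bonds to hold in view as you read `c1ccc(CC[C:3]#[CH:4])cc1.Cl[B:1](Cl)[Cl:7]>>Cl[B:1](Cl)/[C:3](CCc1ccccc1)=[CH:4]\[Cl:7]`. The step drawn here, read from left to right, is a haloboration of an alkyne, boron and the halogen adding to one side over four centres. What do you have on the left of the arrow? Two molecules. One is `[CH:4]#[C:3]CCc1ccccc1`, a terminal alkyne: C4 is the end carbon of the triple bond, C3 is its inner carbon, and a two-carbon chain links C3 to a phenyl ring. The other is `Cl[B:1](Cl)[Cl:7]`, boron trichloride, in which B1 is the boron and Cl7 is the one chlorine that reacts. And on the right? You find a single molecule, `[Cl:7]/[CH:4]=[C:3](/CCc1ccccc1)[B:1](Cl)Cl`, an alkene that carries a dichloroboryl group. Which bonds are new there? C3-B1 forms, and C4-Cl7 forms. Which bond is gone? B1-Cl7 breaks, and Cl7 is bonded to carbon on the product side. What has become of the carbon-carbon link? C3-C4 is a triple bond in the alkyne and a double bond in the product. Where do the new partners sit? Boron stands on C3, the carbon that bears the chain, and chlorine stands on C4, the carbon that bears the hydrogen. Across the double bond, the drawing places B1 and Cl7 cis to each other. Throughout this class two molecules become one; both reaction energies are taken between the separate, relaxed molecules of the two sides, the reactant side's energy being taken off the product side's; the geometries, the harmonic frequencies and the energies all come from one level, B3LYP-D3(BJ)/def2-SVP in the gas phase. A correction of +2.8 kcal/mol leads from this step's reaction energy of -20.9 kcal/mol in electronic energy to -18.1 kcal/mol with zero-point energy. Every vibration keeps some energy even at absolute zero, its zero-point energy; one molecule made from two has more vibrations than the two had together. Over 22,029 computed steps of every class in which two molecules become one (up to 28 non-hydrogen atoms), +4.5 kcal/mol is the median correction, and from +3.4 kcal/mol to +5.6 kcal/mol lie four in five; where no class is known, add 4.5 kcal/mol to the electronic reaction energy and keep a margin of 1.1 kcal/mol. That count is mostly of cycloadditions, though, and a whole class of any kind can lie outside its margin. The 62 steps counted for this class have their median correction at +2.7 kcal/mol, and four in five of the corrections lie between +2.4 kcal/mol and +3.1 kcal/mol; this step lies inside that range. For a further step of the class: add 2.7 kcal/mol to its electronic reaction energy to obtain the one with zero-point energy; margin 0.4 kcal/mol (how far that range reaches from its median); the two margins come from how far the corrections scatter; the error of the level itself is in neither. On this step, by the count of molecules alone, -20.9 kcal/mol plus 4.5 kcal/mol gives -16.4 kcal/mol, 1.7 kcal/mol from the computed -18.1 kcal/mol: outside the count's margin of 1.1 kcal/mol. Worked with the class's median, -20.9 kcal/mol plus 2.7 kcal/mol comes to -18.2 kcal/mol, 0.1 kcal/mol from the computed -18.1 kcal/mol, inside the class's margin of 0.4 kcal/mol; the nearer estimate is the class's.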